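Two bonds have to be made in `C/[C:5](c1ccc([N+](=O)[O-])cc1)=[S+:8]\[O-:3].CC(=O)[C:9]#[CH:6]>>CC(=O)[C:9]1=[CH:6][O:3][S:8][C@@:5]1(C)c1ccc([N+](=O)[O-])cc1`: C5-C9 and O3-C6. No bond is drawn as broken outright. C5-S8 drops to a single bond, and C9-C6, the triple bond of the alkyne, drops to a double bond.

The sulfur-bearing reactant `C/[C:5](=[S+:8]\[O-:3])c1ccc([N+](=O)[O-])cc1` holds a chain of three atoms, C5, S8 and O3. C5 is double-bonded to S8, which carries a formal positive charge, and S8 is singly bonded to O3, which carries a formal negative charge. C5 also bears a methyl group and a para-nitrophenyl ring. The other reactant, `[CH:6]#[C:9]C(C)=O`, is a terminal alkyne: C6 carries the hydrogen and C9 carries the acetyl group.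

Reading the labels across the arrow pairs the ends of these two units. C5, the carbon end of the chain, is joined to C9, the alkyne carbon with the acetyl group. O3, the oxygen end, is joined to C6, the alkyne carbon with the hydrogen.

The product `CC(=O)[C:9]1=[CH:6][O:3][S:8][C@@:5]1(C)c1ccc([N+](=O)[O-])cc1` contains a five-membered ring, which runs C5, S8, O3, C6, C9 and back to C5. In that ring S8 is singly bonded to both O3 and C5, the formal charges on S8 and O3 are gone, and C9 and C6 share the double bond. C5 now bears four different groups: the methyl group, the para-nitrophenyl ring, S8 and C9. It is a stereocentre in the product as drawn.

At the saddle point the reacting atoms form a ring of five atoms. How high is the barrier to reach it?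

Energies are electronic, at B3LYP-D3(BJ)/def2-SVP; the barrier is counted from the complex of the two partners; each number in a solvent rests on single points at the gas-phase geometries and is set against the gas phase; 0.5 kcal/mol or less counts as about the same. The calculation assigns this step a barrier of 15.8 kcal/mol in the gas phase. In acetonitrile the conductor-like model raises the barrier by 0.5 kcal/mol and SMD raises it by 0.3 kcal/mol: both count as about the same as in the gas phase. C6 keeps its hydrogen in the product as drawn. In toluene the conductor-like model raises the barrier by 0.3 kcal/mol and SMD raises it by 0.3 kcal/mol: both count as about the same as in the gas phase. C9 keeps the acetyl group in the product as drawn. Between the two solvents in the conductor-like model the barrier differs by 0.2 kcal/mol, which counts as about the same. By charge is meant the IAO charge. The labelled atoms are C5, S8 and O3 of `C/[C:5](=[S+:8]\[O-:3])c1ccc([N+](=O)[O-])cc1` and C9 and C6 of `[CH:6]#[C:9]C(C)=O`: C5-C9 and O3-C6 form, C5-S8 drops to a single bond, C9-C6 drops to a double bond, and the link between S8 and O3 is drawn single on both sides of the arrow. At the transition state the labelled atoms bear 0.49 e less charge, signs aside, than at the reactant end of the path. In every 100 steps computed alike whose labelled atoms bear over 0.10 e less charge, signs aside, at the transition state, acetonitrile in the conductor-like model lowers the barrier in 31, raises it in 33 and leaves it about the same in 36: this step belongs to the 36 with about the same barrier; in SMD acetonitrile leaves this step's barrier about the same. A basis as small as def2-SVP describes oxidised sulfur poorly. B3LYP-D3(BJ)/def2-SVP puts this step's gas-phase barrier too low: on the same geometries ωB97M-V/def2-TZVP gives 24.5 kcal/mol.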